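`C=[CH:3][C:5](=[O:1])[NH:6][c:2]1cccc(Oc2ncnc3ccc(-c4ccc(Cl)nc4)cc23)c1`

The bond C5-N6 is the moving part of this molecule, an acrylamide whose nitrogen carries a substituted benzene ring: `C=[CH:3][C:5](=[O:1])[NH:6][c:2]1cccc(Oc2ncnc3ccc(-c4ccc(Cl)nc4)cc23)c1`. The motion is a turn around the carbon-nitrogen bond in an N-aryl amide. At the carbon end of the bond sit the carbonyl oxygen O1 and the vinyl carbon C3; at the nitrogen end sit the hydrogen H6 and the ring carbon C2. Beyond C2 the benzene ring carries an ether oxygen, which leads to a quinazoline, and the quinazoline in turn holds a chloropyridine on its benzo ring. The vinyl group ends in a terminal methylene carbon and bears no further substituent. Both geometries and energies were taken from OrbMol v2, which is a neural network potential. The drawing fixes the connections and leaves the shape open. Which group faces O1 at each end of the turn? What angles does the saddle point adopt about C5-N6? Does the bond C5-N6 stretch on the way over? Does N6 keep its geometry at the saddle point, or does it fold? Do the neighbouring bonds at C5 respond? Does the aryl group stay still on N6? How much energy does the passage cost, and where does the final form lie against the start?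

The ends of the path come first. C2 and H6 trade places: C2 is on the side of O1 before the turn, H6 after the turn. At the saddle point both groups on N6 lean toward O1, one on each face of the carbonyl plane. The dihedral angles trace the passage. At the saddle point the dihedral angle O1-C5-N6-H6 comes to 69°; it is about 180° before the turn and about 5° after the turn. Before the turn the torsion angle O1-C5-N6-C2 is about 0°, at the saddle point -62°, after the turn about -165°. The bond lengths and the nitrogen centre complete the picture. Before the turn C5-N6 is 1.37 Å, at the transition state 1.45 Å, after the turn 1.38 Å. The total of the bond angles around N6 reads about 340° in the transition state, against 360° before the turn and 359° after the turn. C5-O1 goes from 1.21 Å through 1.20 Å at the saddle point to 1.22 Å. At the transition state C5-C3 is 1.48 Å; it is 1.49 Å before the turn and 1.49 Å after the turn. A turn about N6-C2 comes with the motion.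

The energies remain. Gas-phase electronic energy is meant, counted from the starting minimum, where nothing else is named. The turn passes over a barrier of 16.4 kcal/mol in electronic energy. The path began from a single starting conformer. Counted from the start, the final form is 3.0 kcal/mol higher in electronic energy. The same saddle point sets a return barrier of 13.4 kcal/mol in electronic energy. Vibrational and thermal terms give 16.0 kcal/mol as the free energy of activation at 298 K and one atmosphere (low modes after Grimme). In free energy at 298 K the end lies at 3.1 kcal/mol against the start. OrbMol v2 was fitted to ωB97M-V with def2-TZVPD. The account closes with its limit. Just one of the two paths over the top was computed.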